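Student: In `C[C:8](=O)[O:5]N[C:7](N)=[CH2:3]>>C[C:8](=O)[CH2:3][C:7]1(N)N[O:5]1`, how does the acetyl group get from O5 to C3, and where on the way does the new small ring close?

Start with what the drawing shows. The reactant is `[CH2:3]=[C:7](N)N[O:5][C:8](C)=O`. C8 is a carbonyl carbon that carries a methyl group and is tied to O5. O5 in turn sits on a nitrogen, and that nitrogen is bonded to C7. C7 bears an amino group and is double-bonded to the methylene end C3. In the product `C[C:8](=O)[CH2:3][C:7]1(N)N[O:5]1`, C8 has become a ketone carbon attached to C3, and C7, the linking nitrogen and O5 are joined into a small ring. Three bonds change as drawn. C8-C3 forms. C7-O5 forms. C8-O5 breaks. In addition, C7-C3 drops to a single bond. The reacting atoms C3, C7, O5 and C8 form a ring of four atoms at the transition state.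

What would one expect from this alone? A forecaster who saw only the structures reasoned that C3 would attack C8 and that this attack would push O5 off C8. The forecaster pictured the freed O5 then swinging onto C7, so the ring closure was expected to trail the acyl transfer. It reasoned that there would be a single transition state, but that the path would run in two stages with the closure coming only on the descent. The forecaster thought the saddle point should carry a stretched ester bond and a largely made carbon-carbon bond, so it expected a late transition state. The barrier was expected to suffer from the lack of a base and from the small ring, while the forecaster thought the nucleophilic methylene end and the weak ester linkage would help.

Now walk the path. Two conventions come before anything else: bond orders are Wiberg bond orders in the IAO basis and charges are IAO charges, and the level is B3LYP-D3(BJ)/def2-SVP in the gas phase and the energies are given in electronic energy, unless something else is named; a barrier is counted from the minimum at the reactant end of the path.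

Look at the ring of reacting atoms on the way up and ask how close C3 stands to C8 and O5 to C7. At this stage of the climb, 25% into the stretch of the path in which the bonds change, the electronic energy at B3LYP-D3(BJ)/def2-SVP in the gas phase stands at 39.7 kcal/mol above the minimum at the reactant end of the path; C8-C3 is 2.14 Å long (bond order 0.24), C7-O5 is 2.13 Å long (0.03), C8-O5 is 1.52 Å long (0.79).

Where is the top? According to the calculation, the transition state lies at 46% of the stretch of the path in which the bonds change. The climb comes out as a 49.4 kcal/mol barrier in electronic energy above the minimum at the reactant end of the path at B3LYP-D3(BJ)/def2-SVP in the gas phase. Beside it the calculation gives a 48.8 kcal/mol barrier in electronic energy above the minimum at the reactant end of the path at ωB97M-V/def2-TZVP//B3LYP-D3(BJ)/def2-SVP in the gas phase. On the height: the blind forecast of 38.0 kcal/mol for the barrier in electronic energy above the minimum at the reactant end of the path at B3LYP-D3(BJ)/def2-SVP in the gas phase came out 11.4 kcal/mol too low. On the position of the saddle point: the blind forecast that the transition state would be late does not hold: judged by how far the bond changes have come, the transition state is central.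

Just past the top, look at the same three distances again, and in particular at what O5 is doing between its old partner C8 and its new partner C7. There the calculation finds that 51% into the stretch of the path in which the bonds change, the electronic energy at B3LYP-D3(BJ)/def2-SVP in the gas phase stands at 48.9 kcal/mol above the minimum at the reactant end of the path; C8-C3 is 1.74 Å long (bond order 0.70), C7-O5 is 2.01 Å long (0.19), C8-O5 is 1.76 Å long (0.49).

That leaves the question of sequence, which is read from where each bond passes the midpoint of its own change. For the ester bond, C8-O5 reaches half of its change at 47% of the stretch of the path in which the bonds change, and for the ring-closing bond, C7-O5 reaches half of its change at 71% of that stretch. For the carbon-carbon bond against the ring closure, along the path C7-O5 lags behind C8-C3. On the sequence of the two bonds at O5: the blind forecast that C8-O5 would change before C7-O5 along the path holds: along the path C7-O5 lags behind C8-O5. On the shape of the path: the forecast that the path would run in two stages does not hold: along the path the bonds change in one stage.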